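Question: how does `C/[CH:4]=[C:5](N)\[C:2](N)=[CH:3]/O` close to `CC1C(N)=C(N)C1O`, how high is the barrier, and where on the path does the transition state lie?

The forecaster thought at once of a four-electron ring closure. Read off the drawn structures, the chain runs C4, C5, C2, C3. C4 bears a methyl group, C3 bears a hydroxyl group, and C5 and C2 each bear an amino group. In the labelled form the step is `C/[CH:4]=[C:5](N)\[C:2](N)=[CH:3]/O>>C[CH:4]1[CH:3](O)[C:2](N)=[C:5]1N`. The two chain ends are joined, so the C3-C4 bond forms and a ring of four carbon atoms results. C2-C3 drops to a single bond. C5-C4 drops to a single bond. C2-C5 rises to a double bond.

The forecaster reasoned that closures to a four-membered ring should have high barriers. It reasoned that the amino groups and the hydroxyl group stabilize the open chain by conjugation, and that disturbing this delocalization should cost energy. The forecaster expected the donor on the chain end and the amino groups on the inner carbons to ease the transition state somewhat, so that the barrier should come out a little under that of the unsubstituted case. The forecaster assumed the closure to be endothermic, so the transition state should lie late and should look like the product. From this the forecaster expected a short distance between the two chain ends at the saddle point.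

Now the calculation, geometry ahead of energy. As for the course of the path, the path has a single stage. The saddle point shows a C3-C4 distance of 2.26 Å at the transition state and a single imaginary frequency of 530i cm-1. The closed ring then has a C3-C4 distance of 1.58 Å at the product end of the path. For the electronic side a convention is needed: charges are IAO charges and bond orders are Wiberg bond orders in the IAO basis, at B3LYP-D3(BJ)/def2-SVP. The calculation gives C3-C4 with a bond order of 0.50 at the transition state, and C3-C4 has covered 51% of the way to its product bond order. Around the rest of the ring it gives C2-C3 with a bond order of 1.24, C2-C5 with a bond order of 1.40 and C5-C4 with a bond order of 1.25. The charges on the two ends are 0.02 e on C3 at the reactant end of the path and -0.26 e on C4. At the saddle point the calculation gives 0.06 e on C3 at the transition state and -0.20 e on C4.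

For the energies, barriers are counted from the minimum at the reactant end of the path; unless something else is named they are given in electronic energy, in the gas phase, at ωB97M-V/def2-TZVP//B3LYP-D3(BJ)/def2-SVP. The calculation gives a barrier of 49.6 kcal/mol in electronic energy above the minimum at the reactant end of the path at ωB97M-V/def2-TZVP//B3LYP-D3(BJ)/def2-SVP in the gas phase. For the whole step it gives a reaction energy of 4.4 kcal/mol in electronic energy between the minima at the two ends of the path at ωB97M-V/def2-TZVP//B3LYP-D3(BJ)/def2-SVP in the gas phase.

The guesses can now be taken one by one. On the height of the climb, the blind forecast of 38.0 kcal/mol for the barrier in electronic energy above the minimum at the reactant end of the path at ωB97M-V/def2-TZVP//B3LYP-D3(BJ)/def2-SVP in the gas phase came out 11.6 kcal/mol too low. On the place of the saddle point, the blind forecast that the transition state would be late does not hold: the saddle point is central. On the new bond, the blind forecast of 2.12 Å for C3-C4 at the transition state came out 0.14 Å too short, which counts as a hit.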